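Start with what sits on the reacting atoms of `C1C[N+:1]([O-:2])=[CH:8]C1.FC(F)(F)[N:5]=[CH2:4]>>FC(F)(F)[N:5]1[O:2][N:1]2CCC[C@H:8]2[CH2:4]1`. On the left-hand side, N1 bears O2, with a formal plus charge on N1 and a formal minus charge on O2, and C8, double-bonded to N1, carries one hydrogen and one ring carbon. And the partner? N5 bears the trifluoromethyl group, and C4, double-bonded to N5, is a methylene end. The step drawn here, read from left to right, is a 1,3-dipolar cycloaddition of a nitrone to an imine. This way round is one of two ways in which these two partners could add; calculation alone does not settle which way such partners take in an experiment. Take the ring of the nitrone: it has five members, four carbons and one nitrogen. Now you can read the right-hand side. What is new there? C8-C4 forms, and O2-N5 forms. What is gone? C8-N1 drops to a single bond, C4-N5 drops to a single bond, and the formal charges on N1 and O2 are gone as well. What is the product? A bicycle of two five-membered rings sharing one bond. You walk the new ring as N5, O2, N1, C8, C4 and back to N5, and the bond it shares with the nitrone's ring is C8-N1. C8 is now a stereocentre: it carries a hydrogen, C4, N1 and a ring carbon, and the product is drawn with one configuration there. C4 stands as a methylene between C8 and N5, and N5 carries O2, C4 and the trifluoromethyl group. A reaction energy is the difference between the separate, relaxed molecules of the two sides; only the level of the energy changes: the geometries are those of B3LYP-D3(BJ)/def2-SVP; electronic energies in the gas phase are used throughout. For this step the calculation gives a reaction energy of 9.4 kcal/mol at B3LYP/def2-SVP and of 2.3 kcal/mol at B3LYP-D3(BJ)/def2-SVP, a shift of -7.1 kcal/mol. For this class (73 counted steps), shifts run from -8.5 kcal/mol to -6.2 kcal/mol in eight cases of ten, with a median of -7.5 kcal/mol; this step, not one of those counted, lies inside that span. As to a further step of the class, take 7.5 kcal/mol off the value at B3LYP/def2-SVP, and the result estimates its reaction energy at B3LYP-D3(BJ)/def2-SVP, give or take 1.3 kcal/mol, that span's farthest reach from its median; what the margin covers is the shift's spread among the counted steps, not the error of either level. On this step: 9.4 kcal/mol less 7.5 kcal/mol gives 1.9 kcal/mol; the calculation at B3LYP-D3(BJ)/def2-SVP has 2.3 kcal/mol, a gap of 0.4 kcal/mol, inside the margin.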